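`C[C@@H:3]1C(=O)[NH:4][CH2:5]1`

Which bonds have to be made and broken here, and which one changes its order? You look at C3-H5, C5-H5, C3-C5 and C5-N4 in this reaction: `C[C@@H:3]1C(=O)[NH:4][CH2:5]1>>C[CH2:3]C(=O)[NH+:4]=[CH-:5]`.

The class of this step gathers steps that start from one molecule, drawn from two public data sets and recomputed at one level, in each of which, as here, a carbon-hydrogen bond forms, a carbon-carbon bond breaks, a carbon-hydrogen bond breaks and a carbon-nitrogen single bond becomes a double bond. The class takes in which changing bonds share an atom and leaves out all else in a structure; in size the members go up to 10 non-hydrogen atoms.

What stands on the left? A four-membered lactam: the ring holds C3, the carbonyl carbon, N4 and C5, and the amide link runs from that carbonyl carbon to N4. C3 is a stereocentre and bears the methyl group, one hydrogen, the carbonyl carbon and C5. N4 bears one hydrogen. C5 bears two hydrogens, and H5 is one of them.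

Where does H5 end up? C5-H5 breaks and C3-H5 forms, which puts H5 on C3, the carbon bonded to C5 in the ring. What happens to the ring? C3-C5 breaks, and that opens it. C5-N4 rises to a double bond. At the saddle point, in the calculation, three of the four named atoms form a ring, and the other labelled atom lies outside it.

What do you have on the right? An open chain. C3 is now the methylene carbon of an ethyl group on the carbonyl carbon, and it bears the former H5. N4 keeps its hydrogen and carries a formal positive charge. C5 is left with one hydrogen and carries a formal negative charge.

One level throughout, B3LYP-D3(BJ)/def2-SVP, geometries and harmonic frequencies included; 298.15 K, an ideal gas at 1 atm; in this class one molecule passes through the saddle point; each barrier is taken from the minimum at the reactant end of the path. A Gibbs free energy of activation adds to the electronic barrier the changes in zero-point energy, thermal enthalpy and, times minus the temperature, entropy. A correction of -3.8 kcal/mol leads from this step's barrier of 85.7 kcal/mol in electronic energy to 81.9 kcal/mol in free energy. Counted over 89 of the class's steps, the correction has a median of -5.5 kcal/mol; the middle four fifths reach from -6.4 kcal/mol to -4.3 kcal/mol; the step told here lies over that range. An estimate for a further step of the class: its electronic barrier with 5.5 kcal/mol taken off, give or take 1.2 kcal/mol; at least four counted steps in five bear that out. Tried on this step: 85.7 kcal/mol with 5.5 kcal/mol taken off comes to 80.2 kcal/mol; the calculation gives 81.9 kcal/mol: 1.7 kcal/mol off, outside the margin.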